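One bond to make and one to break: look at `Clc1cccc([C@@H:8]([CH:9]=[CH2:7])[O:2][C:6](C(Cl)(Cl)Cl)=[NH:5])c1>>Clc1cccc(/[CH:8]=[CH:9]/[CH2:7][NH:5][C:6](C(Cl)(Cl)Cl)=[O:2])c1` and find N5-C7, which forms, and O2-C8, which breaks. As drawn, from left to right, this step is a [3,3]-sigmatropic rearrangement of an allylic imidate to an amide (the Overman type). What do you have on the left? You have a single molecule, with all six reacting atoms in one chain: C7, C9, C8, O2, C6, N5. Start at the allyl end. C7 is a terminal methylene carbon, joined by a double bond to C9, which carries one hydrogen. C9 is joined to C8, and C8 is the stereocentre: it bears a hydrogen, O2, and a phenyl ring with a chlorine meta to C8. O2 links C8 to C6. And C6? It carries a trichloromethyl group and a double bond to N5, and N5 carries one hydrogen.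

What else has to change around those two bonds? You can count four more, in the same step. C6-O2 rises to a double bond and N5-C6 drops to a single bond, which gives you the amide: C6 now bears the carbonyl oxygen O2, the nitrogen N5 and still the trichloromethyl group. C8-C9 rises to a double bond and C9-C7 drops to a single bond. C8 is no longer a stereocentre; it now bears its hydrogen and the chlorophenyl ring on a double bond drawn trans. C7 now bears N5, and N5 keeps its one hydrogen. And at the saddle point? In the calculation the six reacting atoms form a ring of six atoms, a chair.

Electronic energies in the gas phase, barriers from the reactant at its lowest located minimum; both levels on geometries from B3LYP-D3(BJ)/def2-SVP. From B3LYP-D3(BJ)/def2-SVP to ωB97M-V/def2-TZVP this step's barrier goes from 25.9 kcal/mol to 33.4 kcal/mol: by +7.5 kcal/mol. That move has a median of +5.6 kcal/mol in its class (122 steps computed alike) and runs from +4.3 kcal/mol to +6.9 kcal/mol in eight of ten: this step lies over the upper end of that span. In eight of ten or more of these steps the class's median, added to the barrier at B3LYP-D3(BJ)/def2-SVP, gave the barrier at ωB97M-V/def2-TZVP to within 1.3 kcal/mol: on a next step of the class computed alike allow for that much. This step's own sum, 31.5 kcal/mol, misses its barrier at ωB97M-V/def2-TZVP by 1.9 kcal/mol: more than the allowance; taken as it is, the barrier at B3LYP-D3(BJ)/def2-SVP misses that at ωB97M-V/def2-TZVP by 7.5 kcal/mol; this step is itself among the 122 steps counted.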